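In `CC(C)(C)[C:5]#[N+:8][N-:6]C.C[Se][CH:9]=[CH2:2]>>C[Se][C@@H:9]1[N:6](C)[N:8]=[C:5](C(C)(C)C)[CH2:2]1`, a tert-butyl group sits on C5 and a methyl group on N6. N8 stands between C5 and N6 and carries the formal positive charge, and N6 carries the formal negative charge. On the alkene, C9 bears the methylselanyl group and C2 is a methylene end. Two bonds form, C5-C2 and N6-C9. C2-C9 drops to a single bond, and C5-N8 is drawn triple on the left and double on the right.

The step drawn here, read from left to right, is a 1,3-dipolar cycloaddition of a nitrile imine to an alkene.

At the saddle point the reacting atoms form a ring of five atoms. That saddle point and the minima on both sides were optimised at B3LYP-D3(BJ)/def2-SVP, and each other level below is a single point on those structures. How high is the barrier at the level of the optimisation? What does each other level give for it, and for the reaction energy? How far does each value lie from the one at the level of the optimisation?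

A convention comes first: unless something else is named, an energy here is an electronic energy at B3LYP-D3(BJ)/def2-SVP in the gas phase and a barrier is counted from the separated molecules. The calculation gives a 2.0 kcal/mol barrier in electronic energy above the separated molecules at B3LYP-D3(BJ)/def2-SVP in the gas phase. The step as a whole carries a reaction energy of -67.2 kcal/mol in electronic energy between the separate, relaxed molecules of the two sides at B3LYP-D3(BJ)/def2-SVP in the gas phase.

A change of basis set is the next thing to look at. This single point yields a 4.9 kcal/mol barrier in electronic energy above the separated molecules at B3LYP-D3(BJ)/def2-TZVP//B3LYP-D3(BJ)/def2-SVP in the gas phase. It also yields a reaction energy of -59.6 kcal/mol in electronic energy between the separate, relaxed molecules of the two sides at B3LYP-D3(BJ)/def2-TZVP//B3LYP-D3(BJ)/def2-SVP in the gas phase. In electronic energy in the gas phase, the change from B3LYP-D3(BJ)/def2-SVP to B3LYP-D3(BJ)/def2-TZVP//B3LYP-D3(BJ)/def2-SVP raises the barrier, counted from the separated molecules, by 2.9 kcal/mol.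

A third basis set brings a 0.7 kcal/mol barrier in electronic energy above the separated molecules at B3LYP-D3(BJ)/6-31G(d)//B3LYP-D3(BJ)/def2-SVP in the gas phase. With it comes a reaction energy of -68.2 kcal/mol in electronic energy between the separate, relaxed molecules of the two sides at B3LYP-D3(BJ)/6-31G(d)//B3LYP-D3(BJ)/def2-SVP in the gas phase. In electronic energy in the gas phase, the change from B3LYP-D3(BJ)/def2-SVP to B3LYP-D3(BJ)/6-31G(d)//B3LYP-D3(BJ)/def2-SVP lowers the barrier, counted from the separated molecules, by 1.3 kcal/mol. The same single points also offer a second zero, which gives a 7.5 kcal/mol barrier in electronic energy above the complex of the two partners at B3LYP-D3(BJ)/6-31G(d)//B3LYP-D3(BJ)/def2-SVP in the gas phase.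

The last change is one of functional, with the basis set of the optimisation kept. Here the step carries a reaction energy of -76.4 kcal/mol in electronic energy between the separate, relaxed molecules of the two sides at PBE0-D3(BJ)/def2-SVP//B3LYP-D3(BJ)/def2-SVP in the gas phase. In electronic energy in the gas phase, the change from B3LYP-D3(BJ)/def2-SVP to PBE0-D3(BJ)/def2-SVP//B3LYP-D3(BJ)/def2-SVP moves the barrier, counted from the separated molecules, by 0.1 kcal/mol: the two values count as about the same. The calculation has a 1.9 kcal/mol barrier in electronic energy above the separated molecules at PBE0-D3(BJ)/def2-SVP//B3LYP-D3(BJ)/def2-SVP in the gas phase, alongside an 8.5 kcal/mol barrier in electronic energy above the complex of the two partners at PBE0-D3(BJ)/def2-SVP//B3LYP-D3(BJ)/def2-SVP in the gas phase. Keep basis-set superposition in mind: with a double-zeta basis, partners that sit close use each other's basis functions, so the complex and the saddle point both come out a few kcal/mol too low relative to the separated molecules. Outside that comparison, ωB97M-V/def2-TZVP, which benchmarks usually find more accurate, gives this step a reaction energy of -71.9 kcal/mol on the same geometries. ωB97M-V/def2-TZVP also gives this step a barrier of 5.8 kcal/mol above the separated molecules, though there it is not clearly the better level.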